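`C[C@:7]1(F)[CH:8]=[CH:1][O:6]1`

Both a methyl group and a fluorine atom sit on C7 in the reaction `C[C@:7]1(F)[CH:8]=[CH:1][O:6]1>>C/[C:7](F)=[CH:8]\[CH:1]=[O:6]`, and C8 and C1 each carry one hydrogen atom. As drawn, from left to right, this step is a four-electron ring opening of a 2H-oxete. The reactant `C[C@:7]1(F)[CH:8]=[CH:1][O:6]1` is a four-membered ring of O6, C1, C8 and C7, with oxygen as its one heteroatom. O6 joins two carbons of different kinds: C1, which belongs to the ring's carbon-carbon double bond, and C7, a saturated carbon. C7 has four different neighbours, namely O6, C8, the methyl carbon and fluorine, and it is drawn as a stereocentre with a defined configuration. The ring double bond lies between C1 and C8, and C8 links that unit to C7. The methyl group and the fluorine atom stay on C7 during the step, and the hydrogen atoms stay on C8 and C1. The bond O6-C7 breaks, and the ring opens. C8-C7 rises to a double bond, C1-C8 drops to a single bond, and O6-C1 rises to a double bond. No bond forms between atoms that were unconnected in the ring, and reactant and product are isomers. The product `C/[C:7](F)=[CH:8]\[CH:1]=[O:6]` is an open chain with a new aldehyde group at C1. C7 now bears its methyl group and fluorine atom on a new carbon-carbon double bond and is no longer a stereocentre. As drawn, the methyl group stands on the same side of that double bond as C1, and the fluorine atom on the opposite side. Barriers from the reactant at its lowest located minimum, in electronic energy, in the gas phase, on geometries optimised at B3LYP-D3(BJ)/def2-SVP. -0.5 kcal/mol: by so much this step's barrier moves from B3LYP/def2-SVP, 20.2 kcal/mol, to B3LYP-D3(BJ)/def2-SVP, 19.7 kcal/mol. Among the 206 steps of its class computed alike the median move is -0.5 kcal/mol; between -0.9 kcal/mol and 0.0 kcal/mol lie eight of ten: this step lies inside that span. Between B3LYP/def2-SVP and B3LYP-D3(BJ)/def2-SVP the class's median move is small, -0.5 kcal/mol: on a next step of this class computed alike it is the allowance that counts: 0.5 kcal/mol around the barrier at B3LYP/def2-SVP with the median added, as in eight of ten or more of these steps. On this step itself 20.2 kcal/mol with the median added gives 19.7 kcal/mol, 0.0 kcal/mol from the 19.7 kcal/mol at B3LYP-D3(BJ)/def2-SVP: within that allowance.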